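A boron atom bearing a hydrogen and a nitrogen atom bearing a methylene end are bonded to each other in `C[B@@H-:4](c1cc(F)cc(F)c1)[N+:8](C)=[CH2:9]>>C[B:4](c1cc(F)cc(F)c1)[N:8](C)[CH3:9]`. The step drawn here, read from left to right, is a hydride shift from boron to carbon in the Lewis adduct of a borane and an imine. The step starts from the Lewis adduct of the borane and the imine, and the B-N bond stays; the saddle point and the path are computed here for that adduct alone, in the gas phase.

What does each reacting atom carry in the adduct? B4 has four substituents: a methyl group, a phenyl ring with two fluorine atoms, each meta to B4, the hydrogen H4, and N8. It bears a formal negative charge. N8 has a methyl group, B4, and the double bond to the methylene carbon C9, and it bears a formal positive charge.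

Which bonds change? H4 passes from boron to carbon. B4-H4 breaks, the new bond H4-C9 forms, and C9-N8 drops to a single bond.

What is new in the product? C9 now bears three hydrogens, which makes it a second methyl group on N8. N8 is a neutral amine nitrogen with three substituents. B4 has lost its hydrogen and its formal charge, and it bears three substituents: the methyl group, the fluorinated ring and N8.

In this class one molecule passes through the saddle point; level, geometries and harmonic frequencies: B3LYP-D3(BJ)/def2-SVP, gas phase; both barriers count from the reactant at its lowest located minimum. The zero-point energy is the vibrational energy left at absolute zero; the saddle point's share less the starting point's is added to the electronic barrier. The correction of -1.4 kcal/mol carries this step's electronic barrier, 29.9 kcal/mol, to the barrier with zero-point energy, 28.5 kcal/mol. The median of the corrections over 108 counted steps of this class is -1.4 kcal/mol; between -1.7 kcal/mol and -0.9 kcal/mol lie four of five; the step told here lies inside that range. On a further step of the class take 1.4 kcal/mol off the electronic barrier and keep a margin of 0.5 kcal/mol: that held in at least four of five counted steps. For this step the median correction gives 28.5 kcal/mol, the computed barrier 28.5 kcal/mol: a gap of 0.0 kcal/mol, inside the margin.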